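A: The forecaster could see the structures, the bonds that change, the level and the medium. It could see no number of the calculation.

B: Then start with the step it was shown.

A: The step as drawn is `C[N+:5](C)([C@@H:4](CCC(F)F)[CH3:7])[O-:3]>>FC(F)CC[CH:4]=[CH2:7].C[N:5](C)[OH:3]`. The step drawn here, read from left to right, is a Cope elimination.

B: Read the drawing for me. What is bonded to what?

A: N5 carries a positive formal charge and bears two methyl groups, O3 and C4. O3 carries a negative formal charge. C4 bears C7, a methyl carbon, and a chain that ends in the difluoromethyl group. H7 is one of the hydrogens on C7.

B: And what changes?

A: The H7-O3 bond forms, H7-C7 breaks, C4-N5 breaks, and C7-C4 rises to a double bond. One product is `[CH2:7]=[CH:4]CCC(F)F`, which holds that double bond. The other is `C[N:5](C)[OH:3]`, with the former H7 on O3.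

B: What did the forecaster reason from that?

A: The forecaster reasoned that O3 would act as an internal base, tethered to the nitrogen that leaves. The forecaster judged H7 to be primary and not especially acidic. The forecaster expected no help from conjugation in a terminal alkene. The difluoromethyl group should exert only a weak pull on C4.

B: Where does that leave the barrier?

A: The forecaster concluded that the barrier would be an ordinary one for an unassisted step of this type.

B: And the shape of the saddle point?

A: The forecaster pictured H7 roughly shared between C7 and O3. The C4-N5 bond should be stretched and still partly intact. The forecaster expected a transition state near the middle of the path.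

B: What does the calculation find at that saddle point?

A: The saddle point has a single imaginary frequency of 1085i cm-1. Of the stretching of the three forming and breaking bonds in the imaginary mode, H7-O3 makes up 53%, and of the stretching of the three forming and breaking bonds in the imaginary mode, H7-C7 makes up 46%. Of the stretching of the three forming and breaking bonds in the imaginary mode, C4-N5 makes up 0%.

B: Now the hydrogen in flight. How long are its two bonds?

A: On the carbon side the path opens with H7-C7 at 1.10 Å at the reactant end of the path, and the optimised saddle point has H7-C7 at 1.33 Å at the transition state beside H7-O3 at 1.28 Å. The forecast of 1.25 Å for H7-O3 proved 0.03 Å too short, which counts as a hit.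

B: And the carbon-nitrogen bond?

A: The computed path has C4-N5 at 1.55 Å at the reactant end of the path, then C4-N5 at 2.12 Å at the transition state. The forecast of 2.05 Å for C4-N5 proved 0.07 Å too short, which counts as a hit.

B: How high is the climb?

A: What follows is free energy (low modes after Grimme, 1 atm) at ωB97M-V/def2-TZVP on geometries from B3LYP-D3(BJ)/def2-SVP in the gas phase, with each barrier counted from the minimum at the reactant end of the path, wherever nothing else is named. The step as a whole has a reaction energy that comes to -3.9 kcal/mol in free energy (low modes after Grimme, 1 atm) between the minima at the two ends of the path at ωB97M-V/def2-TZVP//B3LYP-D3(BJ)/def2-SVP in the gas phase. One set of structures, the saddle point and the minima on both sides as optimised at B3LYP-D3(BJ)/def2-SVP, gives a barrier in free energy (low modes after Grimme, 1 atm) above the minimum at the reactant end of the path in the gas phase of 12.9 kcal/mol at B3LYP-D3(BJ)/def2-SVP, 22.4 kcal/mol at M06-2X/6-311+G(d,p), 14.3 kcal/mol at PBE0-D3(BJ)/def2-SVP, 17.4 kcal/mol at ωB97X-D/def2-SVP and 22.0 kcal/mol at ωB97M-V/def2-TZVP. The blind forecast of 27.0 kcal/mol for the barrier in free energy (low modes after Grimme, 1 atm) above the minimum at the reactant end of the path at ωB97M-V/def2-TZVP//B3LYP-D3(BJ)/def2-SVP in the gas phase proved 5.0 kcal/mol too high.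

B: Last question: how far have the bonds come at the saddle point?

A: By bond order is meant the Wiberg bond order in the IAO basis, by charge the IAO charge, at B3LYP-D3(BJ)/def2-SVP. The saddle point holds H7-O3 with a bond order of 0.41 at the transition state, H7-C7 with a bond order of 0.48 and C4-N5 with a bond order of 0.38. The two carbons share C7-C4 with a bond order of 1.35. H7-O3 has covered 47% of the way to its product bond order, and H7-C7 has covered 49% of the way to its product bond order. H7-C7 and H7-O3 are about equally far along at the transition state.

B: And the third bond?

A: C4-N5 has covered 56% of the way to its product bond order at the transition state. On average the three forming and breaking bonds stand at 51% of their change in bond order, with a synchronicity of 0.95 at the transition state. The blind forecast that the transition state would be central holds: the saddle point is central.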